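`Fc1cccc(C[N+:4]([B-:1](F)(F)[CH2:3][CH:5]=[CH2:7])=[CH2:8])c1>>Fc1cccc(C[N:4]([B:1](F)F)[CH2:8][CH2:7][CH:5]=[CH2:3])c1`

`O=C(C[N+:4]([B-:1](F)(F)[CH2:3][CH:5]=[CH2:7])=[CH2:8])C(F)(F)F>>O=C(C[N:4]([B:1](F)F)[CH2:8][CH2:7][CH:5]=[CH2:3])C(F)(F)F`

The pair shown is made of two reactions of a single class: each time, from left to right as drawn, a transfer of the allyl group from boron to the imine carbon within the adduct of an allylborane with an imine, over a ring of six, giving an aminoborane.

Both members have the same reacting atoms, B1, C3, N4, C5, C7 and C8, and the same bonds change in each. On the left-hand side of each reaction stands an adduct: B1 bears two fluorine atoms and an allyl chain, bonded through C3, with C5 as its middle carbon and C7 as its terminal methylene carbon. B1 is also bonded to N4, with a formal negative charge on B1 and a formal positive charge on N4, and C8 is a methylene carbon double-bonded to N4. On the right-hand side stands an uncharged aminoborane, with three bonds at B1 and three at N4; N4 bears a four-carbon chain of C8, C7, C5 and C3, in which C3 is a terminal alkene carbon. The right-hand side has the new bond C7-C8, and C3-B1 is gone. C7-C5 and N4-C8, double on the left-hand side, are single on the right-hand side; C5-C3, single on the left-hand side, is double on the right-hand side. On both sides N4 also bears an unlabelled methylene carbon, and on that carbon stands the one group that is changed: the 3-fluorophenyl ring in the 3-fluorophenyl member, the trifluoroacetyl group in the trifluoroacetyl member. That places the group further off from the atoms whose bonds change, separated from N4 by one carbon on each side.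

The structures of reactants and products were optimised once, at B3LYP-D3(BJ)/def2-SVP, and their harmonic frequencies come from that level too; both reaction energies are defined alike: the difference between the reactant and the product, each at its lowest located minimum, with the left-hand side subtracted; what is compared throughout is the reaction energy at B3LYP-D3(BJ)/def2-SVP in the gas phase; two reaction energies within 1.0 kcal/mol of each other are too close to call; otherwise the more negative one is named as the lower; zero-point correction means adding, for each molecule, the energy that its harmonic vibrations keep at absolute zero. In electronic energy the reaction energy of the 3-fluorophenyl member is -24.6 kcal/mol and that of the trifluoroacetyl member -28.4 kcal/mol; the difference comes to 3.8 kcal/mol, and the lower value belongs to the trifluoroacetyl member. In the zero-point-corrected energy, -22.9 kcal/mol is computed as the reaction energy of the 3-fluorophenyl member, -26.4 kcal/mol as that of the trifluoroacetyl member; the difference comes to 3.5 kcal/mol, and the lower value belongs to the trifluoroacetyl member. Subtracting the 3-fluorophenyl member's reaction energy from the trifluoroacetyl member's gives the energy of a formal exchange: the trifluoroacetyl member's reaction forwards, the 3-fluorophenyl member's backwards. Between electronic energy and the zero-point-corrected energy the shifts in reaction energy are +1.7 kcal/mol for the 3-fluorophenyl member, +2.0 kcal/mol for the trifluoroacetyl member; the difference was -3.8 kcal/mol and becomes -3.5 kcal/mol: a change of 0.3 kcal/mol. Within the class (182 counted pairs from 134 reactions), this change of the kind of energy shifts a reaction energy by 1.8 kcal/mol and the difference within a pair by 0.1 kcal/mol, median sizes; in eight pairs out of ten the difference changes by at most 0.2 kcal/mol; ranking is possible in electronic energy for 102 pairs: in the zero-point-corrected energy the ranking comes out the same in 97, opposite in none, too close to call in 5; this pair is one of the pairs counted for the class. For one more pair from the class, take the difference as it stands in electronic energy and use that value in the zero-point-corrected energy: eight pairs out of ten stay within 0.2 kcal/mol; the ranking is kept in 97 of 102 ranked pairs; single reaction energies are shifted at least twice as much, 1.8 kcal/mol against 0.1 kcal/mol in the median; whether the harmonic treatment is right in itself, these counts do not say. In this pair the difference changes by 0.3 kcal/mol, outside the rule's 0.2 kcal/mol; in electronic energy as in the zero-point-corrected energy, the lower reaction energy belongs to the trifluoroacetyl member.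

How often such an estimate holds was counted on some computed cases of the class; for further cases it may hold less often.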